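Which bonds have to be made and which broken in `CCC(=O)[C:2](=[O:1])[CH:6]=[C:7]=[O:9].FC(F)(F)[CH:10]=[O:4]>>CCC(=O)[C:2]1=[CH:6][C:7](=[O:9])[O:4][C@H:10](C(F)(F)F)[O:1]1`? You have to make O1-C10 and C7-O4, and you can read both off the labels. As drawn, from left to right, this step is a [4+2] cycloaddition of an alpha-oxoketene with a carbonyl compound to a 1,3-dioxin-4-one.

What do you start from? On the left stands `CCC(=O)[C:2](=[O:1])[CH:6]=[C:7]=[O:9]`, a ketene: C7 carries O9 by a double bond and C6 by another. C6 bears one hydrogen and is joined to C2, a ketone carbon with O1 as its carbonyl oxygen and a propanoyl group as its remaining substituent. The partner is `[O:4]=[CH:10]C(F)(F)F`, trifluoroacetaldehyde: C10 is the aldehyde carbon, with O4 double-bonded to it, one hydrogen and a trifluoromethyl group.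

What stands on the right? A single molecule, `CCC(=O)[C:2]1=[CH:6][C:7](=[O:9])[O:4][C@H:10](C(F)(F)F)[O:1]1`. How big is its ring? Six atoms, two of them oxygen. Going round it, C2 is joined to C6, C6 to C7, C7 to O4, O4 to C10, C10 to O1 and O1 back to C2.

Which bonds break, then? None does, as drawn. C10-O4 drops to a single bond, O1-C2 drops to a single bond and C6-C7 drops to a single bond, while C2-C6 rises to a double bond.

What sits at the reacting atoms? C10 now bears four different substituents, namely hydrogen, the trifluoromethyl group, O1 and O4, and the product is drawn with one configuration there. C7 is a carbonyl carbon with O9 outside the ring, and C2 carries the propanoyl group.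

Only the level of the energy changes: the geometries are those of B3LYP-D3(BJ)/def2-SVP; all energies are electronic energies in the gas phase; reaction energies are differences between the separate, relaxed molecules of the two sides. This step's reaction energy reads -30.8 kcal/mol at M06-2X/def2-TZVP and -28.3 kcal/mol at ωB97M-V/def2-TZVP; the shift is +2.5 kcal/mol. Over 473 counted steps of this class, shifts run from +1.2 kcal/mol to +2.5 kcal/mol in eight cases of ten, with a median of +1.9 kcal/mol; this step is among those counted and lies at the upper end of that span. Given a further step of the class, the class's rule gives its reaction energy at ωB97M-V/def2-TZVP as the one at M06-2X/def2-TZVP plus 1.9 kcal/mol, with a margin of 0.7 kcal/mol, that span's farthest reach from its median; it is the shift's spread that the margin measures: how near either level comes to the true value is another matter. On this step: -30.8 kcal/mol plus 1.9 kcal/mol gives -28.9 kcal/mol; at ωB97M-V/def2-TZVP the calculation gives -28.3 kcal/mol, 0.6 kcal/mol away, inside the margin.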